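Groups first. In `C[C@:8]1([CH:6]=O)[CH:1]=[CH:2][CH:4]=[C:3]1c1cccnc1` the ring is a five-membered carbocycle, and C8 is its one saturated carbon. C8 carries a methyl group and a formyl group, whose carbon is C6, and it is a stereocentre as drawn. Its two ring neighbours are C1 and C3. C1 bears one hydrogen. C3 bears a pyridine ring, attached through a carbon that is separated from the ring nitrogen by one further carbon. C2 and C4 are the two remaining ring carbons, each with one hydrogen, and they link C1 to C3. The ring holds two double bonds as drawn, C1-C2 and C4-C3, joined by the single bond C2-C4.

The whole step: `C[C@:8]1([CH:6]=O)[CH:1]=[CH:2][CH:4]=[C:3]1c1cccnc1>>C[C:8]1=[C:3](c2cccnc2)[CH:4]=[CH:2][C@@H:1]1[CH:6]=O`. The step drawn here, read from left to right, is a [1,5]-sigmatropic shift of an acyl group around a cyclopentadiene ring.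

The formyl carbon C6 is the atom that changes partners: the C6-C8 bond breaks and the C6-C1 bond forms. C6 keeps its oxygen and its hydrogen, and the group ends up on the ring neighbour of C8 that carries hydrogen, with C3 and its pyridine ring left out of the new bond. C1-C2 and C4-C3 each drop to a single bond. In the product `C[C:8]1=[C:3](c2cccnc2)[CH:4]=[CH:2][C@@H:1]1[CH:6]=O` the new ring double bonds are C8-C3 and C2-C4: C8 keeps its methyl group and C3 its pyridine ring, and C1 is the new saturated carbon, bearing a hydrogen and the formyl group, a stereocentre as drawn.

On geometries from B3LYP-D3(BJ)/def2-SVP throughout: electronic energies in the gas phase, with barriers from the reactant at its lowest located minimum. The barrier of this step: 15.4 kcal/mol at B3LYP-D3(BJ)/def2-SVP; 15.5 kcal/mol at ωB97M-V/def2-TZVP; the move, +0.1 kcal/mol. The 136 steps of its class computed alike show +2.2 kcal/mol in the median for that change, eight of ten between 0.0 kcal/mol and +3.3 kcal/mol: this step lies inside that span. The barrier at B3LYP-D3(BJ)/def2-SVP with the class's median added came within 2.2 kcal/mol of the barrier at ωB97M-V/def2-TZVP in eight of ten or more of these steps: allow for as much on a next step of the class. This step's own sum, 17.6 kcal/mol, misses its barrier at ωB97M-V/def2-TZVP by 2.1 kcal/mol: within the allowance; taken as it is, the barrier at B3LYP-D3(BJ)/def2-SVP misses that at ωB97M-V/def2-TZVP by 0.1 kcal/mol; this step is itself among the 136 steps counted.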